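`O=[C:7]1[O:3][CH2:1][C@@H:4]1c1ncco1>>O=[C:7]=[O:3].c1coc([CH:4]=[CH2:1])n1`

`O=[C:7]1[O:3][CH2:1][C@H:4]1C(F)(F)F>>O=[C:7]=[O:3].FC(F)(F)[CH:4]=[CH2:1]`

The pair shown is made of two reactions of a single class: each time, from left to right as drawn, a loss of carbon dioxide from a beta-lactone ([2+2] cycloreversion to an alkene).

Same in both: the left-hand side is one molecule, a four-membered ring of three carbons and one oxygen with a carbonyl oxygen outside the ring, and the right-hand side is two molecules, carbon dioxide and an alkene. Going round the ring: the methylene carbon C1, the ring oxygen O3, the carbonyl carbon C7, then C4, which is bonded to C1. Gone on the right: C4-C7 breaks and C1-O3 breaks, which opens the ring. New on the right: C4-C1 rises to a double bond, the one of the alkene, and O3-C7 rises to a double bond, the one of carbon dioxide. No pair of atoms unbonded on the left is bonded on the right.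

The one change is the group on C4. The oxazol-2-yl member has an oxazole ring there, attached through its carbon between nitrogen and oxygen; the trifluoromethyl member has a trifluoromethyl group, attached through its carbon. On the left-hand side the group sits directly on C4, an atom whose bonds change, as a ring carbon bonded to C7 and C1. On the right-hand side it is on C4 again, now an alkene carbon, and carbon dioxide carries no part of it.

One definition serves both members: right-hand side less left-hand side, taken between the separate, relaxed molecules of the two sides; the four numbers rest on the structures optimised in the gas phase; reaction energies are ranked with their signs, the more negative being the lower, and not ranked at 1.0 kcal/mol or less apart; the four reaction energies are electronic energies, computed at B3LYP-D3(BJ)/def2-SVP.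

In the gas phase the oxazol-2-yl member shows a reaction energy of -15.5 kcal/mol, the trifluoromethyl member one of -11.6 kcal/mol: a difference of 3.9 kcal/mol, and the oxazol-2-yl member lies lower.

For the reaction energy in a conductor-like polarizable continuum model of acetonitrile the calculation returns -13.3 kcal/mol for the oxazol-2-yl member and -8.8 kcal/mol for the trifluoromethyl member: a difference of 4.5 kcal/mol, and the oxazol-2-yl member lies lower.

The difference, the trifluoromethyl member's reaction energy less the oxazol-2-yl member's, is itself a reaction energy: that of a formal exchange, the trifluoromethyl member's reaction run forwards and the oxazol-2-yl member's run backwards.

On going from the gas phase to the conductor-like model of acetonitrile the reaction energy of the oxazol-2-yl member shifts by +2.2 kcal/mol, the one of the trifluoromethyl member by +2.8 kcal/mol; the difference between the two changes by 0.6 kcal/mol, from +3.9 kcal/mol to +4.5 kcal/mol.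

The count for this class covers 196 pairs built from 106 reactions: this change of medium shifts a reaction energy by 2.7 kcal/mol and the difference within a pair by 0.6 kcal/mol, median sizes; in eight pairs out of ten the difference changes by at most 1.0 kcal/mol; a lower member is named in the gas phase in 140 pairs; in the conductor-like model of acetonitrile that member stays lower in 120, gives way in none, and the call is too close in 20; the pairs counted for the class include this pair.

For a pair of the class that was not counted, the difference in the gas phase serves as the estimate in the conductor-like model of acetonitrile, to within 1.0 kcal/mol eight times out of ten; the lower member stays the lower in 120 of 140 pairs that can be ranked; a difference changes by 0.6 kcal/mol in the median, a reaction energy on its own shifts by 2.7 kcal/mol: at least twice as much; the accuracy of the continuum model is not what these counts test.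

Carried over unchanged, this pair's difference would be off by 0.6 kcal/mol, within the 1.0 kcal/mol allowed; the oxazol-2-yl member stays the lower member, in the gas phase and in the conductor-like model of acetonitrile.

How often such an estimate holds was counted on some computed cases of the class; for further cases it may hold less often.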